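Reading `C[C:5](C)=[CH:6][CH2:8][O:7][S@@:9](=O)c1ccccc1Cl>>C[C:5](C)([CH:6]=[CH2:8])[S:9](=O)(c1ccccc1Cl)=[O:7]` like any scheme on a group-meeting slide, I see one bond to make, C5-S9, and one to break, C8-O7.

As drawn, from left to right, this step is a [2,3] rearrangement of an allyl sulfinate to an allyl sulfone.

Now follow the atoms. In the starting material the oxygen O7 is bonded to both the methylene carbon C8 and the sulfur S9, and S9 also carries a second oxygen and a chlorophenyl ring. At the other end of the three-carbon unit stands C5, which bears two methyl groups and is double-bonded to C6. In the product, S9 is bonded directly to C5, and C8 has become the terminal carbon of an alkene. Sulfur starts out on oxygen and ends up on carbon, at the opposite end of the three-carbon unit. C5-C6 drops to a single bond, C6-C8 rises to a double bond, and O7-S9 rises to a double bond, which leaves S9 with two doubly bound oxygens. Nothing enters the molecule and nothing leaves it: reactant and product are isomers, and the chlorophenyl ring comes through as drawn. In the calculation, the reacting atoms C5, C6, C8, O7 and S9 form a ring of five atoms at the saddle point.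

That saddle point and the minima on both sides were optimised at B3LYP-D3(BJ)/def2-SVP, and every other level here is a single point on those geometries. When I pick up a barrier from a paper, I want to know what the name of the level does to the number. How far does this barrier differ from one level to the next? And what sign does the reaction energy take at each level?

The setting, unless another is named: electronic energy, B3LYP-D3(BJ)/def2-SVP, the gas phase, with a barrier measured from the reactant at its lowest located minimum.

Start with the two levels whose names begin like that of the geometry's own level. From B3LYP-D3(BJ)/def2-SVP to B3LYP/6-31G(d)//B3LYP-D3(BJ)/def2-SVP the barrier, counted from the reactant at its lowest located minimum, rises by 3.8 kcal/mol; both barriers are in electronic energy in the gas phase. Next, from B3LYP-D3(BJ)/def2-SVP to B3LYP-D3(BJ)/def2-TZVP//B3LYP-D3(BJ)/def2-SVP the barrier, counted from the reactant at its lowest located minimum, falls by 5.4 kcal/mol; both barriers are in electronic energy in the gas phase.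

Then come three levels with other names. Taking them in turn, from B3LYP-D3(BJ)/def2-SVP to M06-2X/6-311+G(d,p)//B3LYP-D3(BJ)/def2-SVP the barrier, counted from the reactant at its lowest located minimum, rises by 7.2 kcal/mol; both barriers are in electronic energy in the gas phase. For the second of the three, from B3LYP-D3(BJ)/def2-SVP to PBE0-D3(BJ)/def2-TZVP//B3LYP-D3(BJ)/def2-SVP the barrier, counted from the reactant at its lowest located minimum, falls by 2.4 kcal/mol; both barriers are in electronic energy in the gas phase. And for the third, from B3LYP-D3(BJ)/def2-SVP to ωB97M-V/def2-TZVP//B3LYP-D3(BJ)/def2-SVP the barrier, counted from the reactant at its lowest located minimum, rises by 2.4 kcal/mol; both barriers are in electronic energy in the gas phase.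

With the shifts in hand, I turn to the barriers themselves, the figures a reader carries away from a paper. With the saddle point and the minima on both sides kept as optimised at B3LYP-D3(BJ)/def2-SVP, the barrier in electronic energy above the reactant at its lowest located minimum in the gas phase comes to 30.4 kcal/mol at B3LYP-D3(BJ)/def2-SVP, 34.2 kcal/mol at B3LYP/6-31G(d), 25.0 kcal/mol at B3LYP-D3(BJ)/def2-TZVP, 37.6 kcal/mol at M06-2X/6-311+G(d,p), 28.0 kcal/mol at PBE0-D3(BJ)/def2-TZVP and 32.8 kcal/mol at ωB97M-V/def2-TZVP.

Now the other end of the path: where does the product lie relative to the reactant? For the step as a whole, the calculation arrives at a reaction energy that comes to 5.7 kcal/mol in electronic energy between the reactant and the product, each at its lowest located minimum at B3LYP-D3(BJ)/def2-SVP in the gas phase. Next comes a reaction energy that comes to 9.8 kcal/mol in electronic energy between the reactant and the product, each at its lowest located minimum at B3LYP/6-31G(d)//B3LYP-D3(BJ)/def2-SVP in the gas phase. Then there is a reaction energy that comes to -5.7 kcal/mol in electronic energy between the reactant and the product, each at its lowest located minimum at B3LYP-D3(BJ)/def2-TZVP//B3LYP-D3(BJ)/def2-SVP in the gas phase. After that stands a reaction energy that comes to 3.4 kcal/mol in electronic energy between the reactant and the product, each at its lowest located minimum at M06-2X/6-311+G(d,p)//B3LYP-D3(BJ)/def2-SVP in the gas phase. The remaining two entries are a reaction energy that comes to -8.1 kcal/mol in electronic energy between the reactant and the product, each at its lowest located minimum at PBE0-D3(BJ)/def2-TZVP//B3LYP-D3(BJ)/def2-SVP in the gas phase and a reaction energy that comes to -6.8 kcal/mol in electronic energy between the reactant and the product, each at its lowest located minimum at ωB97M-V/def2-TZVP//B3LYP-D3(BJ)/def2-SVP in the gas phase.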